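In `CCO/[CH:3]=[CH:8]/[CH2:6][N:2]=[N+:9]=[N-:1]>>CCO[C@H:3]([CH:8]=[CH2:6])[N:1]=[N+:9]=[N-:2]` the bond to make is N1-C3 and the bond to break is N2-C6. The step drawn here, read from left to right, is a [3,3]-sigmatropic shift of an allylic azide (Winstein rearrangement). The reactant is an open chain of three carbons. C3 carries the ethoxy oxygen and one hydrogen and is double-bonded to C8. C8 carries one hydrogen and is singly bonded to C6, a methylene carbon that bears the azide through N2. The azide runs N2, N9, N1, with the positive formal charge on N9 and the negative one on N1, its terminal atom. In the product, C3 carries the ethoxy oxygen, one hydrogen, C8 and the azide through N1. C3 is a stereocentre as drawn. C8-C3 drops to a single bond and C6-C8 rises to a double bond, leaving C6 as the terminal methylene of a vinyl group. The negative formal charge now stands on N2, the new terminal atom of the azide. The level is B3LYP-D3(BJ)/def2-SVP throughout, and the kind of energy is electronic; a solvent model enters by single points alone, on the geometries optimised in the gas phase; the zero of every barrier is the reactant at its lowest located minimum. This step has a barrier of 21.5 kcal/mol in the gas phase and one of 18.7 kcal/mol in a conductor-like polarizable continuum model of acetonitrile; the shift with the change of medium is -2.8 kcal/mol. In the class as counted, 140 steps, the same change of medium shifts the barrier by -1.7 kcal/mol in the median, and by -2.6 kcal/mol to -0.7 kcal/mol in eight of ten; this step is one of the counted; it lies below that span. Should a further step of the class come up, take 1.7 kcal/mol off its barrier in the gas phase to estimate the one in the conductor-like model of acetonitrile, the margin being 1.0 kcal/mol, the farthest that the span runs from its median; the margin is on the shift alone, not on how true the continuum model is; at 1.0 kcal/mol the margin is over half of the median's 1.7 kcal/mol: the rule says which way the barrier shifts rather than how far. On the present step 21.5 kcal/mol less 1.7 kcal/mol comes out at 19.8 kcal/mol, beside 18.7 kcal/mol computed in the conductor-like model of acetonitrile, and that leaves 1.1 kcal/mol, outside the margin; with nothing taken off the gap would be 2.8 kcal/mol.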